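The question is which bonds change in `C/[N:9]=[N+:4](\C)[N-:5]C(=O)C(F)(F)F.COC[CH:7]=[CH2:2]>>COC[C@H:7]1[N:5](C(=O)C(F)(F)F)[N:4](C)[N:9](C)[CH2:2]1`, and how high the barrier of this step is.

The nitrogen partner `C/[N:9]=[N+:4](\C)[N-:5]C(=O)C(F)(F)F` is a chain of three nitrogens. N9 at one end carries a methyl group and is drawn with a double bond to N4. N4 in the middle carries a second methyl group and the formal positive charge. N5 at the other end carries the formal negative charge, and on it sits a trifluoroacetyl group, a carbonyl whose carbon is joined to the trifluoromethyl group. The alkene `[CH2:2]=[CH:7]COC` has two unlike ends: C2 is a methylene end, and C7 bears one hydrogen and a methoxymethyl group, the short chain that holds the ether oxygen and its methyl group.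

Each end of the nitrogen chain bonds to one end of the alkene: the methylated end N9 bonds to the methylene end C2, and the acylated end N5 bonds to C7, the carbon with the methoxymethyl group. N9-C2 forms and N5-C7 forms in the same step. The drawn double bond N9-N4 drops to a single bond, and C2-C7 drops to a single bond. The product `COC[C@@H:7]1[CH2:2][N:9](C)[N:4](C)[N:5]1C(=O)C(F)(F)F` is a five-membered ring of C7, N5, N4, N9 and C2 in that order, with three nitrogens in a row and two carbons. N9 and N4 keep their methyl groups, N5 keeps its trifluoroacetyl group, and the product bears no formal charges. C7 is drawn as a stereocentre, and C2 is a ring methylene. At the transition state the reacting atoms form a ring of five atoms, and its shape is endo.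

How high is the barrier of this step?

Each number in a solvent rests on single points at the gas-phase geometries, in electronic energy at B3LYP-D3(BJ)/def2-SVP, and is set against the gas phase; the barrier is counted from the complex of the two partners; up to 0.5 kcal/mol counts as about the same.

The calculation gives a barrier of 13.6 kcal/mol in the gas phase.

With the conductor-like model, acetonitrile raises the barrier by 0.7 kcal/mol; toluene raises it by 0.4 kcal/mol: the second counts as about the same as in the gas phase.

With SMD, acetonitrile raises the barrier by 0.8 kcal/mol; toluene raises it by 0.2 kcal/mol: the second counts as about the same as in the gas phase.

For each solvent the two continuum models, the conductor-like one and SMD, give barriers within 0.5 kcal/mol of each other.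

The trifluoroacetyl group on N5 and the methoxymethyl group on C7 end up on neighbouring ring atoms of the product.

By charge is meant the IAO charge.

The labelled atoms are the three nitrogens N9, N4 and N5 and the two alkene carbons C2 and C7, where N9-C2 forms, N5-C7 forms, N9-N4 drops to a single bond and C2-C7 drops to a single bond.

The labelled atoms bear 0.31 e less charge, whatever its sign, at the transition state than at the reactant end of the path.

Take 100 steps computed alike whose labelled atoms bear over 0.10 e less charge, signs aside, at the transition state: acetonitrile in the conductor-like model lowers the barrier in 31 of them, leaves it about the same in 35 and raises it in 34; this step is among the 34 with the higher barrier; in SMD acetonitrile raises this step's barrier.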